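`FC(F)(F)[C@@H:9]([CH2:4][CH:2]=[CH2:6])[CH:7]=[CH2:8]>>FC(F)(F)/[CH:9]=[CH:7]\[CH2:8][CH2:6][CH:2]=[CH2:4]`

`CC(C)[C@H:9]([CH2:4][CH:2]=[CH2:6])[CH:7]=[CH2:8]>>CC(C)/[CH:9]=[CH:7]\[CH2:8][CH2:6][CH:2]=[CH2:4]`

Taken from left to right as drawn, the one reaction is a Cope rearrangement and so is the other.

The two members share everything but one group. In the trifluoromethyl member and the isopropyl member alike, the left-hand side is one open-chain molecule built on C9, which carries a hydrogen and two arms: an allyl arm running from C4 through C2 to the terminal carbon C6, with its double bond at C6-C2, and a vinyl arm with its double bond at C7-C8. The right-hand side is again one open chain, running C9, C7, C8, C6, C2, C4. It has a new bond at C6-C8, joining the ends of the two arms, and C4-C9 is gone; C9 is a stereocentre on the left-hand side and is none on the right. The double bonds differ as well: C9-C7 and C2-C4 are double on the right, while C7-C8 and C6-C2 are single there. The C9-C7 double bond is drawn cis, with the group and C8 on the same side. The one group that differs is the substituent on C9: a trifluoromethyl group in the one member, an isopropyl group in the other. On both sides it sits directly on C9, an atom whose bonds change: on the left on the carbon that holds C4-C9, on the right on a carbon of the double bond C9-C7.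

Lower means more negative or less positive, and a lower member is named only where the two differ by more than 1.0 kcal/mol; what is compared throughout is the electronic reaction energy in the gas phase; the four numbers rest on the structures optimised at B3LYP-D3(BJ)/def2-SVP; both reaction energies are defined alike: the difference between the reactant and the product, each at its lowest located minimum, with the left-hand side subtracted.

At B3LYP-D3(BJ)/def2-SVP the reaction energy of the trifluoromethyl member is 1.6 kcal/mol and that of the isopropyl member -1.4 kcal/mol, so that the isopropyl member lies 3.0 kcal/mol lower.

The trifluoromethyl member has a reaction energy of 2.6 kcal/mol at ωB97M-V/def2-TZVP, the isopropyl member one of -0.6 kcal/mol; the difference comes to 3.2 kcal/mol, and the lower value belongs to the isopropyl member.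

The difference, the isopropyl member's reaction energy less the trifluoromethyl member's, is itself a reaction energy: that of a formal exchange, the isopropyl member's reaction run forwards and the trifluoromethyl member's run backwards.

The step from B3LYP-D3(BJ)/def2-SVP to ωB97M-V/def2-TZVP changes the reaction energy of the trifluoromethyl member by +1.0 kcal/mol and that of the isopropyl member by +0.8 kcal/mol; that takes the difference from -3.0 kcal/mol to -3.2 kcal/mol: a change of 0.2 kcal/mol.

For this class the count runs over 249 pairs, which draw on 192 reactions: a pair's difference changes by a median of 0.7 kcal/mol, against 1.7 kcal/mol for a reaction energy alone, both as sizes; in eight pairs out of ten the change is 1.3 kcal/mol or less; a lower member is named at B3LYP-D3(BJ)/def2-SVP in 184 pairs; at ωB97M-V/def2-TZVP that member stays lower in 155, gives way in none, and the call is too close in 29; this pair is part of that count.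

If a further pair from the class is to be judged, the difference at B3LYP-D3(BJ)/def2-SVP serves as the estimate at ωB97M-V/def2-TZVP, to within 1.3 kcal/mol eight times out of ten; of the 184 ranked pairs the ranking survives in 155; the 0.7 kcal/mol of a difference compares with 1.7 kcal/mol for a reaction energy on its own: at least double; what is measured is the change of level, not the error of either level.

The rule, applied to this pair, misses by 0.2 kcal/mol, within the 1.3 kcal/mol allowed; and the isopropyl member keeps the lower reaction energy from B3LYP-D3(BJ)/def2-SVP to ωB97M-V/def2-TZVP.

How often such an estimate holds was counted on some computed cases of the class; for further cases it may hold less often.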